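Let's start with the bonds that have to be made and broken in `Fc1cccc([C:5]([CH:7]=[C:3]=[O:9])=[O:6])c1.C[C:4]#[C:2]C>>C[c:4]1[o:6][c:5](-c2cccc(F)c2)[cH:7][c:3](=[O:9])[c:2]1C`. Two bonds form, O6-C4 and C3-C2, and you can check that no link between two atoms is lost. The other changes sit in bonds that stay in place. C5-C7 rises to a double bond, while O6-C5 and C7-C3 each drop to a single bond. And C4-C2, drawn triple in the alkyne, is drawn double in the ring. What does the product hold? A six-membered ring with one oxygen in it. The step drawn here, read from left to right, is a [4+2] cycloaddition of an alpha-oxoketene with an alkyne to a 4H-pyran-4-one.

Where do the structures come from? The saddle point and the minima on both sides were optimised at B3LYP-D3(BJ)/def2-SVP, and every other level you meet today is a single point on those structures. That leaves two open questions for you. How high is the barrier, and how far does its number differ from level to level? For the energies, the level is B3LYP-D3(BJ)/def2-SVP in the gas phase and the energies are given in electronic energy, unless something else is named; a barrier is counted from the separated molecules.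

Let's take the shifts, beginning with the level that swaps the basis set alone. Going from B3LYP-D3(BJ)/def2-SVP to B3LYP-D3(BJ)/6-31G(d)//B3LYP-D3(BJ)/def2-SVP, in electronic energy in the gas phase, lowers the barrier, counted from the separated molecules, by 1.7 kcal/mol. Now keep the basis set of the geometry and swap the functional. Going from B3LYP-D3(BJ)/def2-SVP to ωB97X-D/def2-SVP//B3LYP-D3(BJ)/def2-SVP, in electronic energy in the gas phase, raises the barrier, counted from the separated molecules, by 5.0 kcal/mol. What if you swap both? Going from B3LYP-D3(BJ)/def2-SVP to ωB97M-V/def2-TZVP//B3LYP-D3(BJ)/def2-SVP, in electronic energy in the gas phase, raises the barrier, counted from the separated molecules, by 7.6 kcal/mol.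

And the barriers themselves? You start from a barrier of 13.1 kcal/mol in electronic energy above the separated molecules at B3LYP-D3(BJ)/def2-SVP in the gas phase. The swap of basis set leaves you with a barrier of 11.4 kcal/mol in electronic energy above the separated molecules at B3LYP-D3(BJ)/6-31G(d)//B3LYP-D3(BJ)/def2-SVP in the gas phase. The swap of functional shows a barrier of 18.1 kcal/mol in electronic energy above the separated molecules at ωB97X-D/def2-SVP//B3LYP-D3(BJ)/def2-SVP in the gas phase. The swap of both shows a barrier of 20.7 kcal/mol in electronic energy above the separated molecules at ωB97M-V/def2-TZVP//B3LYP-D3(BJ)/def2-SVP in the gas phase.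

What about the product side? Take the levels in the same order once again. You start from a reaction energy in electronic energy between the separate, relaxed molecules of the two sides at B3LYP-D3(BJ)/def2-SVP in the gas phase that comes to -61.3 kcal/mol. The swap of basis set brings a reaction energy in electronic energy between the separate, relaxed molecules of the two sides at B3LYP-D3(BJ)/6-31G(d)//B3LYP-D3(BJ)/def2-SVP in the gas phase that comes to -62.3 kcal/mol. The swap of functional brings a reaction energy in electronic energy between the separate, relaxed molecules of the two sides at ωB97X-D/def2-SVP//B3LYP-D3(BJ)/def2-SVP in the gas phase that comes to -62.7 kcal/mol. The swap of both brings a reaction energy in electronic energy between the separate, relaxed molecules of the two sides at ωB97M-V/def2-TZVP//B3LYP-D3(BJ)/def2-SVP in the gas phase that comes to -55.6 kcal/mol.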